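On seeing the structures, the forecaster pictured an intramolecular rearrangement in which the methylamino nitrogen would bridge two neighbouring carbons while the imine nitrogen would swing toward the carbon being vacated. What can be read off the drawing is this. The reactant `[H]/[N:5]=[C:4](/CO)[C:8](C)(O)[NH:9]C` is an open chain in which C4 is doubly bonded to N5 and singly bonded to C8, and C8 bears a methyl group, a hydroxyl group and the methylamino nitrogen N9. The product `C[NH:9][C:4]1(CO)[NH:5][C:8]1(C)O` holds a three-membered ring of C4, N5 and C8, with N9 now on C4. Between the two drawings N9-C4 forms, C8-N5 forms and C8-N9 breaks, while C4-N5 drops to a single bond. The four reacting atoms make up a ring of four at the saddle point.

The forecaster reasoned that such a migration joined to a ring closure would be demanding. It reasoned that the imine nitrogen would have to bend strongly to reach C8 and that C4 would have to change from trigonal toward tetrahedral as it accepts N9. The forecaster judged the small-ring product to be higher in energy than the reactant, so it expected a transition state that is late. On the same grounds the forecaster expected the ring-closing contact C8-N5 to be fairly short at the saddle point, and it expected the bridging contact N9-C4 to be somewhat longer than that. The neighbouring hydroxyl and hydroxymethyl groups might, the forecaster thought, ease the electron deficiency developing at C8, but it expected them to leave the height of the barrier essentially untouched.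

The geometry of the saddle point comes before any energy. The calculation gives lengths of 1.53 Å for N9-C4 and 2.46 Å for C8-N5 and 2.10 Å for C8-N9 at the transition state. On the two forming contacts: N9-C4 at the transition state, 1.53 Å, is shorter than C8-N5, 2.46 Å. A distance alone leaves open how much bonding is present, and for that a definition is needed: by bond order is meant the Wiberg bond order in the IAO basis, by charge the IAO charge, at B3LYP-D3(BJ)/def2-SVP on the data set's geometries. With that definition the calculation finds an N9-C4 bond order of 0.80 at the transition state, beside a C8-N5 bond order of 0.17 and a C8-N9 bond order of 0.34. The former double bond shows a C4-N5 bond order of 1.21. Expressed as shares of the whole change, N9-C4 has made 78% of its change in bond order, and C8-N5 has made 14% of its change in bond order. For the breaking bond, C8-N9 has made 67% of its change in bond order. Two statements on relative advancement are available: at the transition state, C8-N5 is less advanced than N9-C4, and at the transition state, C8-N5 is less advanced than C8-N9. As an overall figure, on average the three forming and breaking bonds stand at 53% of their change in bond order at the transition state. The charges at the same geometry include a charge of -0.74 e on N5 and a charge of 0.35 e on C8.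

The question of height comes next, and its conventions have to be fixed beforehand: the level is B3LYP-D3/TZVP in the gas phase and the energies are given in electronic energy, unless something else is named; a barrier is counted from the reactant as the data set optimised it on its own. The saddle point and the energies, at B3LYP-D3/TZVP, come from the RGD1 data set, which assigned the saddle point to this reaction with a trained classifier and reports no path followed from it at a DFT level; ours, on the data set's geometries, are the bond orders and charges, at B3LYP-D3(BJ)/def2-SVP. For the forward direction the calculation gives a barrier in electronic energy at B3LYP-D3/TZVP in the gas phase (above the reactant as the data set optimised it on its own) that comes to 62.3 kcal/mol. The balance of the two sides is a reaction energy of 17.6 kcal/mol in electronic energy at B3LYP-D3/TZVP in the gas phase (between the molecules of the two sides, each as the data set optimised it on its own). For the way back the calculation gives a 44.7 kcal/mol reverse barrier in electronic energy at B3LYP-D3/TZVP in the gas phase (above the product as the data set optimised it on its own).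

The verdicts can now be taken item by item. On the barrier: the blind forecast of 48.0 kcal/mol for the barrier in electronic energy at B3LYP-D3/TZVP in the gas phase (above the reactant as the data set optimised it on its own) lies 14.3 kcal/mol under the calculated value. On the bridging contact: the blind forecast of 2.05 Å for N9-C4 at the transition state is 0.52 Å longer than the calculated value. On the ring-closing contact: the forecast of 1.85 Å for C8-N5 is 0.61 Å shorter than the calculated value. On the position of the saddle point: the blind forecast that the transition state would be late does not hold: the transition state is central.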